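Which bonds change in `O=[c:7]1[o:6][c:1](-c2ccc(-c3ccccn3)s2)[n:3][s:9]1>>O=[C:7]=[O:6].c1ccc(-c2ccc([C:1]#[N+:3][S-:9])s2)nc1`, and how far does its barrier depend on the calculation behind it?

Two bonds have to break, C1-O6 and S9-C7, and two bonds between atoms already joined, C1-N3 and C7-O6, change their order. As drawn, from left to right, this step is a loss of carbon dioxide from a 1,3,4-oxathiazol-2-one to a nitrile sulfide.

Look at the reactant `O=[c:7]1[o:6][c:1](-c2ccc(-c3ccccn3)s2)[n:3][s:9]1` as drawn. It is a five-membered ring of C7, O6, C1, N3 and S9, read round in that order, with S9 closing back onto C7. C7 is a carbonyl carbon: it carries an exocyclic oxygen and is bonded within the ring to O6 and S9. C1 stands between O6 and N3 and is drawn with a double bond to N3. Its one substituent outside the ring is a thiophene, attached through a carbon next to the thiophene sulfur. The other carbon next to that sulfur carries a pyridine ring, joined through the carbon next to the pyridine nitrogen. The bonds of these two rings stay as drawn.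

Now cut the five-membered ring at C1-O6 and S9-C7. This divides its atoms into two sets: C7 and O6 on one side, C1, N3 and S9 on the other. C7 keeps its exocyclic oxygen, and C7-O6 rises to a double bond, which gives carbon dioxide, `O=C=O`. In the other product, `[S-:9][N+:3]#[C:1]c1ccc(-c2ccccn2)s1`, C1-N3 rises to a triple bond, N3 carries a formal positive charge, and S9, now bonded to N3 alone, carries a formal negative charge. The nitrogen-sulfur bond stays in place, and C1 keeps its thiophene.

Counted from the reactant at its lowest located minimum: electronic energies, gas phase, geometries from B3LYP-D3(BJ)/def2-SVP throughout. From B3LYP-D3(BJ)/def2-SVP to B3LYP-D3(BJ)/def2-TZVP this step's barrier goes from 33.9 kcal/mol to 33.6 kcal/mol: by -0.3 kcal/mol. Of its class 170 steps are computed alike: for them that move has a median of -0.6 kcal/mol, and eight of ten lie between -1.0 kcal/mol and -0.3 kcal/mol: this step lies at the upper edge of that span. A next step of this class computed alike: its barrier at B3LYP-D3(BJ)/def2-SVP plus the class's median, give or take 0.4 kcal/mol, is what to expect at B3LYP-D3(BJ)/def2-TZVP: it held in eight of ten or more of these steps. On this step itself 33.9 kcal/mol with the median added gives 33.3 kcal/mol, 0.3 kcal/mol from the 33.6 kcal/mol at B3LYP-D3(BJ)/def2-TZVP: within that allowance; taken as it is, the barrier at B3LYP-D3(BJ)/def2-SVP misses that at B3LYP-D3(BJ)/def2-TZVP by 0.3 kcal/mol; this step is itself among the 170 steps counted. B3LYP-D3(BJ)/def2-TZVP puts this step's barrier too low: on the same geometries ωB97M-V/def2-TZVP gives 42.3 kcal/mol.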